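What does a drawing commit anyone to before any calculation has been made? The step in question is `c1cc([C:9]([C:6]2=[C:2]([CH3:3])CCC2)=[O:5])co1>>c1cc(/[C:9](=[C:6]2\CCC[C:2]2=[CH2:3])[OH:5])co1`. On seeing these structures, the forecaster reasoned that a single event would carry H3 from the methyl carbon C3 across the conjugated chain to O5. The forecaster pictured H3 partly bonded to both C3 and O5 at the transition state.

The step drawn here, read from left to right, is a [1,5] sigmatropic shift of hydrogen from a methyl group, cis to the carbonyl group, to the oxygen of an enone or enal, giving a dienol.

What can be read off the drawing with certainty? C3 is a methyl carbon on C2. C2 and C6 share the double bond of a five-membered carbon ring. C6 carries the carbonyl carbon C9, which bears O5 and a furan ring. In the product, C3 is a methylene end on C2, C6 and C9 share a double bond, and O5 carries the former H3 as a hydroxyl group. So H3-C3 breaks and H3-O5 forms. C3-C2 rises to a double bond. C2-C6 drops to a single bond. C6-C9 rises to a double bond. C9-O5 drops to a single bond. The furan ring and the three methylene groups of the five-membered ring are drawn alike on both sides.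

What would such an event cost? The forecaster reasoned that the whole price of stretching the carbon-hydrogen bond would be paid in that one event, since no outside partner would help. The forecaster judged that the product would lose the strong carbonyl bond and gain only a weaker enol, so the step should be clearly uphill. The forecaster reasoned that this climb should push the barrier up further. The forecaster concluded that the transition state should lie late, toward the product side. The forecaster expected the carbon-hydrogen bond to be well stretched by then and the oxygen-hydrogen bond to be nearly formed.

Three things now have to be established: the height of the climb, the distances at the top, and how far the bonds have come. A height means nothing until its terms are fixed. The level is B3LYP-D3(BJ)/def2-TZVP//B3LYP-D3(BJ)/def2-SVP in the gas phase, the energies are given in enthalpy and a barrier is counted from the minimum at the reactant end of the path, unless something else is named.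

How high is the climb, then? The calculation gives a barrier of 25.8 kcal/mol in enthalpy above the minimum at the reactant end of the path at B3LYP-D3(BJ)/def2-TZVP//B3LYP-D3(BJ)/def2-SVP in the gas phase. The blind forecast of 40.0 kcal/mol for the barrier in enthalpy above the minimum at the reactant end of the path at B3LYP-D3(BJ)/def2-TZVP//B3LYP-D3(BJ)/def2-SVP in the gas phase turned out 14.2 kcal/mol too high.

And what separates the two ends of the step? Here the path carries an 11.7 kcal/mol reaction energy in enthalpy between the minima at the two ends of the path at B3LYP-D3(BJ)/def2-TZVP//B3LYP-D3(BJ)/def2-SVP in the gas phase.

The next question concerns the top of the climb, and the distance to ask about is the one that H3 has to leave behind. How far has H3 moved from C3? The path starts from an H3-C3 distance of 1.10 Å at the reactant end of the path and reaches an H3-C3 distance of 1.40 Å at the transition state. The forecast of 1.45 Å for H3-C3 turned out 0.05 Å too long, which counts as a hit.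

And how close has H3 come to O5? The yardstick is an H3-O5 distance of 0.97 Å at the product end of the path, and the saddle point stands at an H3-O5 distance of 1.25 Å at the transition state. On this distance, the forecast of 1.20 Å for H3-O5 turned out 0.05 Å too short, which counts as a hit.

What do bond orders and charges add to these distances? The bond orders are of Wiberg's kind, in the IAO basis and the charges are IAO charges, at B3LYP-D3(BJ)/def2-SVP. The optimised saddle point places H3-C3 with a bond order of 0.43 at the transition state beside H3-O5 with a bond order of 0.42.

What of the heavy atoms along the chain? Nearest the methyl end stand C3-C2 with a bond order of 1.36 and C2-C6 with a bond order of 1.37. Toward the oxygen end come C6-C9 with a bond order of 1.32 and C9-O5 with a bond order of 1.36.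

Where does the charge sit on the three atoms that H3 touches or is? H3 goes from a charge of 0.15 e on H3 at the reactant end of the path to a charge of 0.27 e on H3 at the transition state. For the carbon it leaves, the calculation has a charge of -0.40 e on C3 at the reactant end of the path and a charge of -0.47 e on C3 at the transition state. For the oxygen it approaches, there is a charge of -0.45 e on O5 at the reactant end of the path and a charge of -0.45 e on O5 at the transition state.

One question remains: how far along the way does the saddle point lie? H3-C3 has made 55% of its change in bond order, and H3-O5 has made 51% of its change in bond order. On average the two forming and breaking bonds stand at 53% of their change in bond order. At the transition state, H3-C3 and H3-O5 are about equally far along. Along the path the bonds change in one stage. As for the look of the saddle point, the blind forecast that the transition state would be late does not hold: this is a central transition state.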